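How close can somebody come to the barrier and the transition state of this step by looking at the structures alone?

Let us begin with what the forecaster could and could not see. The forecaster could not see a single number of the calculation. It saw the list of changing bonds, the level and the medium. And it saw the drawn step: `C/[N:9]=[C:2](C)/[CH:7]=[C:6](/c1ccc([N+](=O)[O-])cc1)[CH3:5]>>C[NH:9]/[C:2](C)=[CH:7]\[C:6](c1ccc([N+](=O)[O-])cc1)=[CH2:5]`.

The step drawn here, read from left to right, is a [1,5] sigmatropic shift of hydrogen from a methyl group, cis to the imine carbon and facing the lone pair of nitrogen, to the nitrogen of a 1-azadiene, giving a dienamine.

Read the drawing slowly. H5 starts on C5, the methyl carbon attached to C6, and C6 also carries the nitrophenyl ring. N9 is the imine nitrogen, double-bonded to C2, and it carries a methyl group of its own. The atoms C5, C6, C7, C2 and N9 make up a chain of five. The H5-C5 bond breaks and the H5-N9 bond forms. Along the chain, C2-N9 drops to a single bond, C7-C2 rises to a double bond, C6-C7 drops to a single bond and C5-C6 rises to a double bond.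

The forecaster pictured H5 bridging the two ends of this chain. It reasoned that the barrier would come from H5 having to sit between two atoms while the electrons reorganised over all five atoms. It argued that the lone pair and electronegativity of nitrogen should make N9 a better acceptor than carbon. The forecaster thought that the product should gain from conjugation running from the amine nitrogen through the diene into the nitro group (a mistaken premise, as the nitrophenyl ring on C6 is only cross-conjugated with the dienamine), and that this should trim the barrier relative to an all-carbon case. The forecaster inferred a barrier from these considerations. It reasoned that carbon and nitrogen would hold the hydrogen at comparable distances, and that both ends should share one delocalised system. The forecaster expected a roughly symmetric arrangement and guessed a stretched length for H5-C5 and for H5-N9. The forecaster concluded that the transition state should sit centrally between reactant and product.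

Now to the calculation, where energies are given in free energy (low modes after Grimme, 1 M) at ωB97X-D/def2-TZVP//B3LYP-D3(BJ)/def2-SVP in the gas phase and a barrier is counted from the minimum at the reactant end of the path, unless something else is named. The climb comes out as a 23.6 kcal/mol barrier at ωB97X-D/def2-TZVP//B3LYP-D3(BJ)/def2-SVP in the gas phase, in free energy (low modes after Grimme, 1 M), above the minimum at the reactant end of the path. The blind forecast of 32.0 kcal/mol for the barrier in free energy (low modes after Grimme, 1 M) above the minimum at the reactant end of the path at ωB97X-D/def2-TZVP//B3LYP-D3(BJ)/def2-SVP in the gas phase proved 8.4 kcal/mol too high. The step as a whole carries a 2.1 kcal/mol reaction energy at ωB97X-D/def2-TZVP//B3LYP-D3(BJ)/def2-SVP in the gas phase, in free energy (low modes after Grimme, 1 M), between the minima at the two ends of the path. The saddle point has a single imaginary frequency of 1780i cm-1, and the path has a single stage.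

Next come the two bonds to H5, beginning with the one that breaks. The optimised structures have H5-C5 measuring 1.10 Å at the reactant end of the path and H5-C5 measuring 1.38 Å at the transition state. The forecast of 1.38 Å for H5-C5 proved exactly right, which counts as a hit. On the nitrogen side, the saddle point has H5-N9 measuring 1.32 Å. The forecast of 1.30 Å for H5-N9 proved 0.02 Å too short, which counts as a hit. The path closes on H5-N9 measuring 1.02 Å at the product end of the path.

What remains is the look of the transition state. To follow the bonds by their order, by bond order is meant the Wiberg bond order in the IAO basis, by charge the IAO charge, at B3LYP-D3(BJ)/def2-SVP. The moving hydrogen is bound through H5-N9 with a bond order of 0.44 at the transition state and H5-C5 with a bond order of 0.45. The chain shows C5-C6 with a bond order of 1.29 and C7-C2 with a bond order of 1.29. Its other two bonds are C6-C7 with a bond order of 1.44 and C2-N9 with a bond order of 1.52. Turning to the motion of H5, of the stretching of the two forming and breaking bonds in the imaginary mode, H5-N9 makes up 52%. Measured against the whole path, H5-N9 stands at 49% of its change in bond order at the transition state, and H5-C5 stands at 52% of its change in bond order. The two forming and breaking bonds have made 51% of their change in bond order on average. The blind forecast that the transition state would be central holds: this is a central transition state.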